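Student: Can you take me through this reaction, atom by atom, from the left side to the right: `COC(=O)[N-:6][N+:4](C)=[CH2:8].Fc1ccc([C:5]#[CH:1])cc1>>COC(=O)[N:6]1[N:4](C)[CH2:8][CH:1]=[C:5]1c1ccc(F)cc1`?

Tutor: Gladly, and we begin with the bonds that change. Two bonds form, C8-C1 and N6-C5. C8-N4 is drawn double on the left and drops to a single bond. C1-C5 is drawn triple on the left and double on the right.

The step drawn here, read from left to right, is a 1,3-dipolar cycloaddition of an azomethine imine to an alkyne.

Now place those labels on the drawings. In the molecule on the left, N4 carries the positive formal charge, a methyl group and the methylene carbon C8. N6 is bonded to N4, carries the negative formal charge and bears the methoxycarbonyl group. In the alkyne, C1 is the terminal carbon, with its hydrogen, and C5 bears the fluorinated aryl ring. Read along the new connections and you walk around N6, N4, C8, C1, C5 and back to N6. The molecule drawn on the right has a five-membered ring.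

Three things stay open as we walk the path: where the top of the climb comes, how high it stands, and in what sequence the two new bonds take shape. We need two conventions for that. The level is B3LYP-D3(BJ)/def2-SVP in the gas phase and the energies are given in electronic energy, unless something else is named; a barrier is counted from the complex of the two partners. By bond order is meant the Wiberg bond order in the IAO basis.

Look at the pairs C8 with C1 and N6 with C5. 25% into the stretch of the path in which the bonds change, the electronic energy at B3LYP-D3(BJ)/def2-SVP in the gas phase stands at 10.4 kcal/mol above the complex of the two partners; C8-C1 is 2.21 Å long (bond order 0.29), N6-C5 is 2.55 Å long (0.14).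

Where does the transition state lie? The transition state comes at 28% of the stretch of the path in which the bonds change. How high does that saddle point stand? The calculation finds a 10.6 kcal/mol barrier in electronic energy above the complex of the two partners at B3LYP-D3(BJ)/def2-SVP in the gas phase. Beside it stands a 14.3 kcal/mol barrier in electronic energy above the complex of the two partners at ωB97M-V/def2-TZVP//B3LYP-D3(BJ)/def2-SVP in the gas phase.

Which of C8-C1 and N6-C5 has come further at the transition state? At the transition state, N6-C5 is less advanced than C8-C1. Do the two bonds change together or one after the other? Along the path N6-C5 lags behind C8-C1. At which point is each of them half changed? C8-C1 is half changed at 37% of the stretch of the path in which the bonds change, and N6-C5 is half changed at 69% of that stretch. Along the path the bonds change in one stage.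

Now look at C8-C1 and N6-C5 once again. 75% into the stretch of the path in which the bonds change, the electronic energy at B3LYP-D3(BJ)/def2-SVP in the gas phase stands at 14.9 kcal/mol below the complex of the two partners; C8-C1 is 1.56 Å long (bond order 0.94), N6-C5 is 1.96 Å long (0.60). At 75% of that stretch the path is not yet at its end: the energy there lies 40.2 kcal/mol above the minimum at the product end of the path. The step has a reaction energy of -55.1 kcal/mol in electronic energy between the minima at the two ends of the path at B3LYP-D3(BJ)/def2-SVP in the gas phase.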